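Start with the groups, straight off the drawing: `C[O:3][C:7][CH2:6]c1ccccc1Cl>>C[O:3]/[CH:7]=[CH:6]\c1ccccc1Cl`. On the left, C7 carries the methoxy group through O3 and has C6 as its one other neighbour; C6 is a methylene carbon holding H6, a second hydrogen and a benzene ring with chlorine at the ortho position. As drawn, from left to right, this step is a 1,2-shift of hydrogen in a singlet carbene.

Left-hand molecule: a carbene, with C7 as the carbene carbon, two bonds on it, to O3 and to C6, and no hydrogen. Right-hand molecule: an enol ether, with the methoxy group at one end of a carbon-carbon double bond and the chlorinated ring at the other. New on the product side is H6-C7; gone is H6-C6. H6 passes from C6 to its neighbour C7. C6-C7, drawn single on the left, rises to a double bond. On the right, C7 has three neighbours: O3, C6 and the former H6. C6 also has three: C7, the ring and its remaining hydrogen. The double bond is drawn with a fixed arrangement: O3 and the ring stand on the same side of it, and H6 and the hydrogen on C6 on the other.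

Each reaction energy is taken between the reactant and the product, each at its lowest located minimum; electronic energies in the gas phase are used throughout; one set of geometries, optimised at B3LYP-D3(BJ)/def2-SVP, serves both levels. For this step the calculation gives a reaction energy of -51.2 kcal/mol at M06-2X/def2-TZVP and of -48.8 kcal/mol at ωB97M-V/def2-TZVP; the shift is +2.4 kcal/mol. Over 117 counted steps of this class, the same change of level shifts the reaction energy by +2.5 kcal/mol in the median, by +1.8 kcal/mol to +3.1 kcal/mol in eight of ten; this step, one of those counted, lies inside that span. For a further step in this class, the class's rule gives its reaction energy at ωB97M-V/def2-TZVP as the one at M06-2X/def2-TZVP plus 2.5 kcal/mol, allowing 0.7 kcal/mol (how far the span above reaches from its median); what the margin covers is the shift's spread among the counted steps, not the error of either level. For this step the rule yields -51.2 kcal/mol plus 2.5 kcal/mol, that is -48.7 kcal/mol, against -48.8 kcal/mol at ωB97M-V/def2-TZVP, a gap of 0.1 kcal/mol, inside the margin.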